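In `c1ccc([C:8]#[N+:1][CH2-:9])cc1.Fc1ccc([C:5]#[CH:3])cc1>>Fc1ccc([C:5]2=[CH:3][C:8](c3ccccc3)=[N:1][CH2:9]2)cc1` the bonds to make are C8-C3 and C9-C5. As drawn, from left to right, this step is a 1,3-dipolar cycloaddition of a nitrile ylide to an alkyne. Nothing in the drawing breaks outright. The ylide, `[CH2-:9][N+:1]#[C:8]c1ccccc1`, is a chain of three atoms: C8, N1 and C9. C8 carries a phenyl ring and is triply bonded to N1, which bears the formal positive charge. N1 is singly bonded to C9, a methylene end with two hydrogens and the formal negative charge. The alkyne, `[CH:3]#[C:5]c1ccc(F)cc1`, has its triple bond between C3 and C5. C3 is the terminal carbon and carries one hydrogen. C5 carries a benzene ring with a fluorine para to the alkyne. The product, `Fc1ccc([C:5]2=[CH:3][C:8](c3ccccc3)=[N:1][CH2:9]2)cc1`, is a neutral molecule with a five-membered ring of four carbons and one nitrogen, running C5, C3, C8, N1, C9 and back to C5. C8-C3 joins the phenyl-bearing carbon of the ylide to the hydrogen-bearing end of the alkyne, and C9-C5 joins the methylene end to the aryl-bearing carbon of the alkyne. C3-C5 is a double bond in the product. The carbon-nitrogen link between C8 and N1 is also a double bond there. C9 is the one ring atom with two hydrogens, and the formal charges on N1 and C9 are gone. By reaction energy is meant the difference between the separate, relaxed molecules of the two sides; the comparison is of electronic energies in the gas phase; the two levels differ in how the energy is computed, not in the structures: the geometries are those of B3LYP-D3(BJ)/def2-SVP. At B3LYP-D3(BJ)/def2-SVP this step's reaction energy is -94.4 kcal/mol; at ωB97M-V/def2-TZVP it is -96.8 kcal/mol: a shift of -2.4 kcal/mol. Over 296 counted steps of this class, the shift has a median of -2.9 kcal/mol, eight of ten from -4.5 kcal/mol to -2.2 kcal/mol; this step, one of those counted, lies inside that span. With a further step of this class in hand, take 2.9 kcal/mol off the value at B3LYP-D3(BJ)/def2-SVP, and the result estimates that step's reaction energy at ωB97M-V/def2-TZVP, give or take 1.6 kcal/mol, that span's farthest reach from its median; the margin tells how well the one level can stand in for the other in this class, not how accurate either is. Applied to this step, the rule turns -94.4 kcal/mol into -97.3 kcal/mol (less 2.9 kcal/mol); the calculation at ωB97M-V/def2-TZVP has -96.8 kcal/mol, 0.5 kcal/mol away, inside the margin.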